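Look at the four-membered ring in this reaction and at the groups that sit on it: `C[Si](C)(C)C/C=[C:9]1\[CH2:5][C:2](=O)[O:4]1>>C[Si](C)(C)CC=[C:9]=[O:4].O=[C:2]=[CH2:5]`. As drawn, from left to right, this step is a [2+2] cycloreversion of a 4-alkylidene beta-lactone to two ketenes.

What do you find on each ring atom? C2 carries a carbonyl oxygen outside the ring and is bonded to O4 and C5. O4 is the ring oxygen, and it links C2 to C9. C5 is a methylene carbon with two hydrogens and no other group. C9 has no hydrogen; it bears an exocyclic carbon-carbon double bond. The alkene carbon beyond C9 has one hydrogen and a trimethylsilylmethyl group, which puts two carbons between the silicon and C9.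

Which bonds change? Go round the ring and you meet four: C2-O4, O4-C9, C5-C9 and C5-C2. Two of them break, and they lie opposite each other: C5-C9 breaks and C2-O4 breaks. The other two stay and change their order: C5-C2 rises to a double bond, and O4-C9 rises to a double bond. Does any hydrogen move? None does. Which atoms leave with which? The ring splits into a C5-C2 unit and an O4-C9 unit.

What is new in the products? The four-membered ring is gone, and two molecules stand in its place. C9 now bears a double bond to O4 beside its double bond to the alkene carbon, which keeps the trimethylsilylmethyl group: `C[Si](C)(C)CC=C=O`. C2 keeps its carbonyl oxygen and now bears a double bond to C5, a methylene end with its two hydrogens: `C=C=O`.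

Both barriers are electronic energies in the gas phase, counted from the reactant at its lowest located minimum, on geometries from B3LYP-D3(BJ)/def2-SVP. This step's barrier is 50.9 kcal/mol at B3LYP-D3(BJ)/def2-SVP and 46.6 kcal/mol at B3LYP-D3(BJ)/def2-TZVP: it moves by -4.3 kcal/mol. Its class, 42 steps computed alike, has a median of -4.1 kcal/mol for that change, with eight of ten from -4.5 kcal/mol to -3.4 kcal/mol: this step lies inside that span. For a next step of this class computed alike: add the class's median to the barrier at B3LYP-D3(BJ)/def2-SVP and allow for 0.7 kcal/mol: in eight of ten or more of these steps the sum lay that near the barrier at B3LYP-D3(BJ)/def2-TZVP. For this step too the sum came within the allowance: 46.8 kcal/mol, 0.2 kcal/mol from its barrier at B3LYP-D3(BJ)/def2-TZVP; without the median added the miss is 4.3 kcal/mol; this step is one of the 42 steps counted.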